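On seeing `c12[nH]c(Cc3cn(C)c4ccccc34)c(c2cccc1)[CH:4]=[O:8].[CH:5](=[CH:1]\C)/[N:2]1[C@@H](CCC1)[C:11](=O)[OH:9]>>O=[C:11]([C@@H]1CCC/[N+:2]1=[CH:5]\[C@H:1]([C@@H:4]([OH:8])c1c([nH]c2c1cccc2)Cc1cn(c2ccccc12)C)C)[O-:9]`, the forecaster thought of the new carbon-carbon bond before anything else.

In kind, the step is an addition of a proline enamine to an aldehyde.

What can be read off the drawing? C4-C1 forms, O8-H9 forms and H9-O9 breaks. In the drawn product C5-C1 falls to a single bond, N2-C5 becomes a double bond and C4-O8 drops to a single bond; N2 bears a positive charge and O9 a negative one.

What should all this cost, and what should the transition state look like? The forecaster reasoned that C1 should add to C4 and that the acid should pass H9 to O8. The forecaster argued that charge separation should be costly in the gas phase. It expected negative charge on O8 to make that oxygen basic enough to pull H9 across. The forecaster thought that donation from the indole ring nitrogen should lower the electrophilicity of C4 and should raise the barrier. It expected that same donation to make O8 a better proton acceptor and to compensate in part. It pictured a late transition state with a proton substantially in transit to O8. From all this it inferred one barrier and one length for each of C4-C1 and O8-H9.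

Three things have to be known now, and the height of the barrier is the plainest of them. Which energy is meant?

The scale is gas-phase electronic energy, from the two partners' complex.

The coordinates and energies are those of OrbMol v2, a neural network potential.

How high is the barrier, then? The calculation gives a barrier that comes to 18.9 kcal/mol. The blind forecast of 15.0 kcal/mol for the barrier proved 3.9 kcal/mol too low. The start is one located arrangement of the partners, in one conformer, which need not be the lowest.

What about the balance of the step? It comes to a 4.6 kcal/mol reaction energy from one end of the path to the other.

Which bonds have changed at the saddle point, and how far? A sceptic asks what the word bond order stands for. Bond orders are Wiberg's, taken from GFN2-xTB.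

The bonds drawn as forming or breaking stand at a bond order of 0.45 for C4-C1 in the transition structure, a bond order of 0.27 for O8-H9 and a bond order of 0.56 for H9-O9. On the enamine side the saddle point has a bond order of 1.34 for C5-C1 and a bond order of 1.43 for N2-C5. The aldehyde side carries a bond order of 1.35 for C4-O8, and the acid side a bond order of 1.28 for O9-C11.

What do the distances say? For the proton on the acid, the reactant shows H9-O9 of length 0.98 Å in the path's first minimum, and the saddle point shows H9-O9 of length 1.09 Å in the transition state.

How long is the new carbon-carbon bond? The product has a C4-C1 distance of 1.57 Å at the path's product end, and the saddle point has C4-C1 measuring 1.94 Å in the transition state. The guess of 1.97 Å for C4-C1 ended up 0.03 Å too long.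

And the bond that the proton makes to the aldehyde oxygen? The product has O8-H9 at 0.99 Å in the path's last minimum, and the saddle point has O8-H9 of length 1.35 Å at the saddle. The guess of 1.25 Å for O8-H9 lay 0.10 Å too short. The potential was trained to match ωB97M-V in def2-TZVPD. The energy of the saddle point was lowered by three tenths of a kcal/mol, to agree with DFT on like steps. Zero-point energy is left out of the electronic energies, and a hydrogen moves in this step.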